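The problem as it is set concerns the rearrangement `N[C:9](=[O:3])[C:8](N)(N)[CH:7]=O>>N[C:9]([O:3][CH:7]=O)=[C:8](N)N`, in which a formyl group changes its place within one molecule. How high is the barrier of this step, and where between reactant and product does its transition state stand? The convention for the answer is fixed as follows: unless something else is named, an energy here is an electronic energy at B3LYP-D3/TZVP in the gas phase, and a barrier is counted from the reactant as the data set optimised it on its own. The energies are the RGD1 data set's own, at B3LYP-D3/TZVP; the set assigned the saddle point to this reaction with a trained classifier and reports no path followed from it at a DFT level; bond orders and charges are ours, at B3LYP-D3(BJ)/def2-SVP on the data set's geometries.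

The solution begins with the drawn structures. In the reactant `N[C:9](=[O:3])[C:8](N)(N)[CH:7]=O`, the carbon C8 carries two amino groups, the formyl carbon C7 and the amide carbon C9, and C9 is doubly bonded to O3. In the product `N[C:8](N)=[C:9](N)[O:3][CH:7]=O`, the formyl group sits on O3. Between the two pictures C7-O3 forms and C8-C7 breaks. In the same comparison C8-C9 rises to a double bond and C9-O3 drops to a single bond. The four atoms C7, C8, C9 and O3 make up a ring of four at the transition state, so the formyl carbon is held between its old partner and its new one.

What would one expect for the height of the barrier from the structures alone? The forecaster reasoned that the amide nitrogen pushes electron density onto O3 and makes it a good internal nucleophile. It reasoned that C7 is an electrophilic carbonyl carbon, so that the new bond should join a rich oxygen to a poor carbon. The forecaster thought that the two amino groups on C8 should stabilise the negative charge building there and also the developing double bond, though it was probably mistaken about the charge, since amino groups are π donors and do little to stabilise a negative charge on their own carbon. Against this expected help, the forecaster held that a four-centre acyl transfer should carry a cost of its own in its angles. For this case the calculation gives a barrier of 54.8 kcal/mol in electronic energy at B3LYP-D3/TZVP in the gas phase (above the reactant as the data set optimised it on its own). On the height of the barrier, the blind forecast of 32.0 kcal/mol for the barrier in electronic energy at B3LYP-D3/TZVP in the gas phase (above the reactant as the data set optimised it on its own) came out 22.8 kcal/mol too low.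

The two sides of the reaction can then be set against each other. The calculation gives a reaction energy of 14.0 kcal/mol in electronic energy at B3LYP-D3/TZVP in the gas phase (between the molecules of the two sides, each as the data set optimised it on its own). For the way back it gives a 40.8 kcal/mol reverse barrier in electronic energy at B3LYP-D3/TZVP in the gas phase (above the product as the data set optimised it on its own).

The next question is the geometry of the four-membered ring at the saddle point. The forecaster expected the forming bond to be the shorter of the two, because it thought carbon-oxygen bonds are shorter by nature. It also reasoned that the amino groups should place the transition state somewhat late on the bond-breaking side. The saddle point of the calculation has C7-O3 at 1.72 Å and C8-C7 at 2.14 Å at the transition state. For the forming bond, the forecast of 1.85 Å for C7-O3 came out 0.13 Å too long, which counts as a hit. For the breaking bond, the forecast of 2.05 Å for C8-C7 came out 0.09 Å too short, which counts as a hit.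

How far each bond has come is a matter of bond orders, and here the bond orders are of Wiberg's kind, in the IAO basis and the charges are IAO charges, at B3LYP-D3(BJ)/def2-SVP on the data set's geometries. The calculation gives a bond order of 0.52 for C7-O3 at the transition state and a bond order of 0.32 for C8-C7. As shares of the whole change, C7-O3 has made 48% of its change in bond order, and C8-C7 has made 67% of its change in bond order. The two bonds of the ring that stay bonded show a bond order of 1.20 for C8-C9 and a bond order of 1.14 for C9-O3. The charges at the migrating centre and its two partners are a charge of 0.30 e on C7, a charge of 0.08 e on C8 and a charge of -0.49 e on O3. On the position of the saddle point between the two sides: the two forming and breaking bonds have made 58% of their change in bond order on average, and the transition state is central.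

The answer: a barrier of 54.8 kcal/mol in electronic energy at B3LYP-D3/TZVP in the gas phase (above the reactant as the data set optimised it on its own); a central transition state.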